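The groups at the reacting atoms can be read directly from the drawing of the reaction, `c1ccc([N+:4](=[CH2:6])[O-:1])cc1.C[C:8]#[C:3]c1ccco1>>C[C:8]1=[C:3](c2ccco2)[CH2:6][N:4](c2ccccc2)[O:1]1`. The step drawn here, read from left to right, is a 1,3-dipolar cycloaddition of a nitrone to an alkyne.

In the nitrone `c1ccc([N+:4](=[CH2:6])[O-:1])cc1`, C6 is a methylene carbon with two hydrogens, doubly bonded to the nitrogen N4. N4 carries a phenyl ring and the oxygen O1, and the drawing places a formal positive charge on N4 and a formal negative charge on O1. The three atoms C6, N4 and O1 make up the reacting unit of the nitrone, with N4 in the middle. In the alkyne `C[C:8]#[C:3]c1ccco1`, the reacting atoms are the two carbons of the triple bond C3-C8. C8 bears a methyl group, and C3 bears a furan ring, attached through the furan carbon next to the ring oxygen.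

The product `C[C:8]1=[C:3](c2ccco2)[CH2:6][N:4](c2ccccc2)[O:1]1` shows which atom meets which. Two bonds form: C6-C3, between the methylene carbon and the furan-bearing carbon, and O1-C8, between the oxygen and the methyl-bearing carbon. C6-N4 drops to a single bond, and the formal charges on N4 and O1 are gone from the drawing. The product contains a five-membered ring of O1, N4, C6, C3 and C8, in which C3 and C8 are joined by a double bond.

Every barrier is taken from the separated molecules; all barriers rest on electronic energies from B3LYP-D3(BJ)/def2-SVP; a solvent model enters by single points alone, on the geometries optimised in the gas phase. From the gas phase to a conductor-like polarizable continuum model of toluene this step's barrier goes from 3.3 kcal/mol to 5.2 kcal/mol, a shift of +1.9 kcal/mol with the change of medium. Across the 474 steps counted in this class, the median of the shifts is +2.1 kcal/mol, and +1.3 kcal/mol to +2.7 kcal/mol is the span of eight in ten; this step belongs to those counted and lies within that span. Where a further step of this class comes in, to get the barrier in the conductor-like model of toluene, add 2.1 kcal/mol to the one in the gas phase; the margin that goes with the estimate is 0.8 kcal/mol, the farthest that the span runs from its median; the margin speaks of the shift alone and leaves open whether the continuum model is right. This step's barrier by the rule is 3.3 kcal/mol plus 2.1 kcal/mol, which is 5.4 kcal/mol, beside 5.2 kcal/mol computed in the conductor-like model of toluene, so that 0.2 kcal/mol lies between the two, inside the margin; had nothing been added, 1.9 kcal/mol would lie between the two.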